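`CCC[C:2]#[N+:3][S-:8].COC(=O)O[CH:4]=[CH2:6]>>CCC[C:2]1=[N:3][S:8][CH2:6][C@H:4]1OC(=O)OC`

`CCC[C:2]#[N+:3][S-:8].CS[CH:4]=[CH2:6]>>CCC[C:2]1=[N:3][S:8][CH2:6][C@@H:4]1SC`

One class holds both reactions shown: taken from left to right as drawn, either one is a 1,3-dipolar cycloaddition of a nitrile sulfide to an alkene.

Both members start from one and the same nitrile sulfide: a chain of three carbons on C2, C2 triply bonded to N3, N3 carrying a plus charge, and S8, bonded to N3, carrying a minus charge. Its partner on the left-hand side is an alkene with the double bond C4-C6, where C6 is a methylene end. In the methoxycarbonyloxy member C4 carries the methoxycarbonyloxy group, joined through an oxygen atom; in the methylthio member C4 carries the methylthio group, joined through a sulfur atom. On the right-hand side of each reaction stands one molecule, a five-membered ring of C2, N3, S8, C6 and C4 with no formal charges. It has two new bonds, C2-C4 and S8-C6, that the left-hand side lacks. No bond is gone outright: C4-C6 drops to a single bond, and C2-N3 is a double bond in place of a triple one. The one group that is changed sits on C4 on both sides, directly on an atom whose bonds change, and in the ring that atom is bonded to C2 and C6.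

Lower means more negative or less positive, and a lower member is named only where the two differ by more than 1.0 kcal/mol; the four reaction energies are computed at B3LYP-D3(BJ)/def2-SVP for the gas phase; structures are not part of the comparison: reactants and products are those of B3LYP-D3(BJ)/def2-SVP, and so are the harmonic frequencies; one definition serves both members: right-hand side less left-hand side, taken between the separate, relaxed molecules of the two sides; the conditions behind a free energy are an ideal gas at 1 atm for each molecule, and 298.15 K; two molecules end as one in both reactions: translation and rotation are given up for vibration, a loss of entropy that the free energy counts and the electronic energy does not.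

The reaction energies in electronic energy are -42.5 kcal/mol (the methoxycarbonyloxy member) and -43.2 kcal/mol (the methylthio member): a difference of 0.7 kcal/mol, too close to call.

In free energy the methoxycarbonyloxy member shows a reaction energy of -25.1 kcal/mol, the methylthio member one of -26.5 kcal/mol: the methylthio member is lower in reaction energy by 1.4 kcal/mol.

Subtracting the methoxycarbonyloxy member's reaction energy from the methylthio member's gives the energy of a formal exchange: the methylthio member's reaction forwards, the methoxycarbonyloxy member's backwards.

The step from electronic energy to free energy changes the reaction energy of the methoxycarbonyloxy member by +17.4 kcal/mol and that of the methylthio member by +16.7 kcal/mol; that takes the difference from -0.7 kcal/mol to -1.4 kcal/mol: a change of 0.7 kcal/mol.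

Within the class (1,131 counted pairs from 621 reactions), the median sizes are 17.4 kcal/mol for the shift of a reaction energy and 0.7 kcal/mol for the change of a difference; in eight pairs out of ten the change stays at 1.4 kcal/mol or less; 879 pairs can be ranked in electronic energy, and in free energy the ranking is unchanged in 802, reversed in none and lost, as too close, in 77; this pair is one of the pairs counted for the class.

If a pair is a new one of this class, no correction is applied: the difference in electronic energy is taken over in free energy, and eight times out of ten that misses by 1.4 kcal/mol or less; in 802 of the 879 ranked pairs the lower member stays the same; a difference changes by 0.7 kcal/mol in the median, a reaction energy on its own shifts by 17.4 kcal/mol: at least twice as much; the accuracy of the harmonic treatment is not what these counts test.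

Carried over unchanged, this pair's difference would be off by 0.7 kcal/mol, within the 1.4 kcal/mol allowed; in electronic energy no lower member can be named, while in free energy the methylthio member lies lower.

How often such an estimate holds was counted on some computed cases of the class; for further cases it may hold less often.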